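Question: for the exo cycloaddition of `C=C(C)/C=C/OC(C)=O` with `N#C/C=C/Cl`, how high is the barrier, and on what does the quoted number depend?

Read the drawn structures to begin with. In the diene `CC(=O)O/[CH:4]=[CH:8]/[C:9](C)=[CH2:5]` the acetoxy oxygen sits on C4, the methyl group on C9, and C5 is a plain methylene end. In the dienophile `N#C/[CH:6]=[CH:7]/Cl` the cyano group sits on C6 and the chlorine on C7. C5-C6 forms and C4-C7 forms, so a cyclohexene closes, `CC(=O)O[C@H:4]1[CH:8]=[C:9](C)[CH2:5][C@H:6](C#N)[C@H:7]1Cl`. Within it C5-C9 drops to a single bond, C8-C4 drops to a single bond, C6-C7 drops to a single bond, and C9-C8 rises to a double bond. The reacting atoms form a ring of six atoms at the saddle point, and the approach is exo.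

The forecaster reasoned that the oxygen on the diene and the cyano group on the dienophile polarise the two partners toward each other, and that this pairing should bring the barrier under that of an unsubstituted pair. It thought the donor was weakened by its own ester carbonyl, so it expected a value somewhat above the lowest ones usual for such pairs. For the reaction energy, the forecaster argued that two pi bonds are traded for two sigma bonds, which should release much energy. It expected the three neighbouring substituents in the product to take some of that release back.

Before any energy, the convention: the level is ωB97M-V/def2-TZVP//B3LYP-D3(BJ)/def2-SVP in the gas phase and the energies are given in electronic energy, unless something else is named; a barrier is counted from the separated molecules. For the saddle point the calculation gives a barrier in electronic energy above the separated molecules at ωB97M-V/def2-TZVP//B3LYP-D3(BJ)/def2-SVP in the gas phase that comes to 19.4 kcal/mol. The blind forecast of 20.0 kcal/mol for the barrier in electronic energy above the separated molecules at ωB97M-V/def2-TZVP//B3LYP-D3(BJ)/def2-SVP in the gas phase came out 0.6 kcal/mol too high, which counts as a hit. The ring closure comes with a -48.7 kcal/mol reaction energy in electronic energy between the separate, relaxed molecules of the two sides at ωB97M-V/def2-TZVP//B3LYP-D3(BJ)/def2-SVP in the gas phase. On this second quantity, the blind forecast of -36.0 kcal/mol for the reaction energy in electronic energy between the separate, relaxed molecules of the two sides at ωB97M-V/def2-TZVP//B3LYP-D3(BJ)/def2-SVP in the gas phase came out 12.7 kcal/mol too high.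

Now the starting point of the count. The two partners form a complex on their way to the saddle point, and from that zero one finds a barrier in electronic energy above the complex of the two partners at ωB97M-V/def2-TZVP//B3LYP-D3(BJ)/def2-SVP in the gas phase that comes to 23.7 kcal/mol. At the level of the geometries, counted from the complex of the two partners the barrier in electronic energy at B3LYP-D3(BJ)/def2-SVP in the gas phase is 6.0 kcal/mol higher than counted from the separated molecules. The depth of the complex is no sharp number here: in a double-zeta basis close partners borrow each other's basis functions, and that lowers both the complex and the transition state by a few kcal/mol against the separated molecules.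

Next the level of theory, on unchanged geometries: keeping the structures of the saddle point and of the minima on both sides as B3LYP-D3(BJ)/def2-SVP gave them, the barrier in electronic energy above the separated molecules in the gas phase is 12.9 kcal/mol at B3LYP-D3(BJ)/def2-SVP, 16.3 kcal/mol at M06-2X/6-311+G(d,p), 19.0 kcal/mol at ωB97X-D/6-311+G(d,p) and 19.4 kcal/mol at ωB97M-V/def2-TZVP. Expressed as shifts, set against B3LYP-D3(BJ)/def2-SVP, M06-2X/6-311+G(d,p)//B3LYP-D3(BJ)/def2-SVP raises the barrier, counted from the separated molecules, by 3.4 kcal/mol, both in electronic energy in the gas phase. Likewise, set against B3LYP-D3(BJ)/def2-SVP, ωB97X-D/6-311+G(d,p)//B3LYP-D3(BJ)/def2-SVP raises the barrier, counted from the separated molecules, by 6.1 kcal/mol, both in electronic energy in the gas phase.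

The medium comes at the end. For toluene, going from the gas phase to the SMD (solvation model based on density) continuum model of toluene at B3LYP-D3(BJ)/def2-SVP, in electronic energy, moves the barrier, counted from the separated molecules, by 0.3 kcal/mol, which counts as about the same. For acetonitrile, going from the gas phase to the SMD (solvation model based on density) continuum model of acetonitrile at B3LYP-D3(BJ)/def2-SVP, in electronic energy, moves the barrier, counted from the separated molecules, by 0.3 kcal/mol, which counts as about the same.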